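Start with what hangs on the reacting atoms in `CO[C:1]#[CH:9].C1CC1O[BH:7]OC1CC1>>CO/[CH:1]=[CH:9]/[B:7](OC1CC1)OC1CC1`. C1 of the alkyne carries a methoxy group through its oxygen, and C9, the other end of the triple bond, carries one hydrogen. B7 carries H7 and two oxygens, each leading on to a cyclopropyl group, a three-membered carbon ring. The step drawn here, read from left to right, is a hydroboration of an alkyne by a free monomeric borane, boron and hydrogen adding to one side over four centres. Boron goes to the end that bears the hydrogen, where C9-B7 forms. H7 leaves boron, so B7-H7 breaks, and it goes to the carbon with the methoxy group, where C1-H7 forms. The product has a carbon-carbon double bond C9-C1 where the alkyne had its triple bond; C9 now bears boron and one hydrogen, C1 bears the methoxy oxygen and the former H7, and B7 bears C9 and its two oxygens. As drawn, the methoxy group and boron lie on opposite sides of the double bond. The geometries come from B3LYP-D3(BJ)/def2-SVP; the barriers, electronic energies in the gas phase, count from the separated molecules. From B3LYP/def2-SVP to B3LYP-D3(BJ)/def2-SVP this step's barrier goes from 29.4 kcal/mol to 21.6 kcal/mol: by -7.8 kcal/mol. Eight of ten of the 126 steps of its class computed alike show a move between -8.4 kcal/mol and -5.3 kcal/mol, with a median of -6.3 kcal/mol: this step lies inside that span. What carries over to a next step computed alike is the barrier at B3LYP/def2-SVP plus the class's median, with an allowance of 2.1 kcal/mol, as an estimate of the barrier at B3LYP-D3(BJ)/def2-SVP: eight of ten or more of the counted steps lay inside. The bare distance between this step's two barriers is 7.8 kcal/mol; the sum comes to 23.1 kcal/mol with the median, 1.5 kcal/mol away: within the allowance. This step belongs to the 126 steps counted.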